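`c1ccc(-[c:5]2[n:4][n:9][n:2](-c3ccncc3)[n:1]2)cc1`

A phenyl group sits on C5 and a pyridine ring, attached through the carbon para to its own nitrogen, sits on N2 in the step `c1ccc(-[c:5]2[n:4][n:9][n:2](-c3ccncc3)[n:1]2)cc1>>c1ccc([C:5]#[N+:1][N-:2]c2ccncc2)cc1.[N:4]#[N:9]`. As drawn, from left to right, this step is a loss of dinitrogen from a 2,5-disubstituted tetrazole to a nitrile imine.

The reactant holds a five-membered ring of one carbon and four nitrogens, and the ring runs C5, N4, N9, N2, N1 and back to C5. C5 is the sole ring carbon. N2 is the sole ring nitrogen with a substituent, whereas N1, N4 and N9 carry none. N1 stands between the two substituted ring atoms and is bonded to both C5 and N2. N4 and N9 are the neighbouring pair on the other side of the ring, with N4 bonded to C5 and N9 bonded to N2. The reactant is drawn with no formal charges. The phenyl ring and the pyridine ring are unchanged as drawn, and the pyridine nitrogen stands outside the reacting atoms.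

Two ring bonds break: C5-N4 and N2-N9. Those two breaks release N4 and N9 as a pair, still bonded to each other, and the pair leaves as dinitrogen, with N9-N4 drawn as a triple bond. The five-membered ring is gone from what remains, an open chain of C5, N1 and N2. C5-N1 is drawn there as a triple bond. C5 bears the phenyl group, N1 a formal positive charge, and N2 the pyridine ring and a formal negative charge.

Barriers from the reactant at its lowest located minimum, in electronic energy, in the gas phase, on geometries optimised at B3LYP-D3(BJ)/def2-SVP. +0.1 kcal/mol: by so much this step's barrier moves from B3LYP/def2-SVP, 36.8 kcal/mol, to B3LYP-D3(BJ)/def2-SVP, 36.9 kcal/mol. Of its class 125 steps are computed alike: for them that move has a median of 0.0 kcal/mol, and eight of ten lie between -0.5 kcal/mol and +0.2 kcal/mol: this step lies inside that span. Between B3LYP/def2-SVP and B3LYP-D3(BJ)/def2-SVP the class's median move is small, 0.0 kcal/mol: on a next step of this class computed alike it is the allowance that counts: 0.5 kcal/mol around the barrier at B3LYP/def2-SVP with the median added, as in eight of ten or more of these steps. For this step too the sum came within the allowance: 36.8 kcal/mol, 0.1 kcal/mol from its barrier at B3LYP-D3(BJ)/def2-SVP.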